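Two bonds have to be made in `O=C1CC[N+:2](=[CH2:4])[N-:1]1.CO/[CH:3]=[CH:5]/C>>CO[C@H:3]1[N:1]2C(=O)CC[N:2]2[CH2:4][C@@H:5]1C`, C4-C5 and N1-C3, and none has to be broken outright. As drawn, from left to right, this step is a 1,3-dipolar cycloaddition of an azomethine imine to an alkene. One molecule is a five-membered ring of N1, N2, two methylene carbons and a carbonyl carbon. The carbonyl carbon is bonded to N1, which carries the formal negative charge. N2 carries the formal positive charge and is joined by a double bond to C4, an unsubstituted methylene end outside the ring. The other molecule is an open-chain alkene with a trans double bond between C3 and C5. C3 bears a methoxy group and one hydrogen; C5 bears a methyl group and one hydrogen. Each new bond links the two molecules, C4-C5 at the methyl-bearing carbon and N1-C3 at the methoxy-bearing one. C4-N2 drops to a single bond, and C5-C3 drops to a single bond. The neutral product has a new five-membered ring of N1, C3, C5, C4 and N2, which shares both nitrogens with the original ring, and C3 and C5 are now stereocentres. In this class two molecules meet at the saddle point; level, geometries and harmonic frequencies: B3LYP-D3(BJ)/def2-SVP; ideal gases, 298.15 K, 1 atm each; barriers count from the separated molecules. This step's numbers are for its exo transition state, which lies above the endo one. Endo and exo go by the alkene's methyl group here, and not by its ether group. A Gibbs free energy of activation adds to the electronic barrier the changes in zero-point energy, thermal enthalpy and, times minus the temperature, entropy. A barrier of 18.5 kcal/mol in free energy stands beside this step's electronic barrier of 4.5 kcal/mol: the correction is +14.0 kcal/mol. Two molecules become one unit at the saddle point, so free motion turns into vibration: the entropy term alone comes to +13.2 kcal/mol. Over 339 counted steps of the class: a median correction of +15.1 kcal/mol, +14.2 kcal/mol to +16.0 kcal/mol for four in five; this step's correction lies under that range. A margin of 0.9 kcal/mol around the electronic barrier plus 15.1 kcal/mol took in at least four in five of these steps: keep it for a further step. On this step the rule predicts 19.6 kcal/mol, the calculation finds 18.5 kcal/mol, 1.1 kcal/mol away, outside the margin.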